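In `C[C@H:3]1[CH:5]=[C:9](c2ccoc2)[CH2:4][C:1](=O)[O:6]1>>C/[CH:3]=[CH:5]\[C:9](c1ccoc1)=[CH2:4].O=[C:1]=[O:6]`, C3 carries a methyl group and one hydrogen, C9 a furan ring joined through the carbon beta to the furan oxygen, and C1 a carbonyl oxygen. The step drawn here, read from left to right, is a retro-hetero-Diels-Alder loss of carbon dioxide from a 3,6-dihydro-2-pyranone to a diene. The reactant `C[C@H:3]1[CH:5]=[C:9](c2ccoc2)[CH2:4][C:1](=O)[O:6]1` is a six-membered ring of five carbons and one oxygen. In this ring, C1 and O6 belong to the ester group, and C4 is a methylene between C1 and C9. C3 is a stereocentre joined to O6 and C5, while C5 and C9 share the ring's only double bond. Two bonds break: C4-C1 and C3-O6. C1, O6 and the carbonyl oxygen leave as carbon dioxide `O=[C:1]=[O:6]`, in which O6-C1 rises to a double bond. C3, C5, C9 and C4 make up the chain of the diene `[CH2:4]=[C:9](/[CH:5]=[CH:3]\C)c1ccoc1`: C4-C9 rises to a double bond, C5-C3 rises to a double bond, and C9-C5 drops to a single bond. C4 ends as a terminal methylene on C9, and the stereocentre at C3 is gone. The methyl group and C9 stand cis across C3-C5 as drawn. Barriers are told in electronic energy, at B3LYP-D3(BJ)/def2-SVP; every barrier is taken from the reactant at its lowest located minimum; every structure stays as optimised in the gas phase; a solvent model changes the energy alone. For this step the calculation gives a barrier of 36.6 kcal/mol in a conductor-like polarizable continuum model of acetonitrile and of 37.6 kcal/mol in the SMD (solvation model based on density) continuum model of acetonitrile, a shift of +1.0 kcal/mol with the change of model. With 493 steps of this class counted, the shift of the barrier has +0.7 kcal/mol as its median and +0.3 kcal/mol to +1.1 kcal/mol as the span of eight in ten; this step, itself counted, lies within that span. As for a further step of this class, the class's rule gives that step's barrier in the SMD model of acetonitrile as the one in the conductor-like model of acetonitrile plus 0.7 kcal/mol; the margin on that is 0.4 kcal/mol (so far does the span reach from its median); the margin takes up the spread of the shift: how near a continuum model comes to a real solvent is another matter; more than half of the median shift is margin here (0.4 kcal/mol of 0.7 kcal/mol): the direction carries to a further step, the size much less so. Taking this step as the case, 36.6 kcal/mol plus 0.7 kcal/mol is 37.3 kcal/mol, beside 37.6 kcal/mol computed in the SMD model of acetonitrile, so that 0.3 kcal/mol lies between the two, inside the margin; the barrier in the conductor-like model of acetonitrile, left as it is, lies 1.0 kcal/mol from the value computed in the SMD model of acetonitrile.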